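`C=C(C)[C:8](O)([C-:4]=[NH2+:9])[CH2:3]O`

I start with the ring. Three atoms carry the whole event: C3, C4 and C8. They close a triangle at the transition state, and I want to know what each one brings.

The reactant is `C=C(C)[C:8](O)([C-:4]=[NH2+:9])[CH2:3]O`. C8 is the crowded centre of the drawing. It holds a hydroxyl group, the isopropenyl group, the hydroxymethyl carbon C3, and C4. C4 is drawn with a negative charge and a double bond to N9, which is drawn with a positive charge and two hydrogens. C3 is a methylene carbon with its own hydroxyl group.

The product is `C=C(C)/[C:8](O)=[C:4](\[NH2:9])[CH2:3]O`. Now C3 is attached to C4. I read off the changes. C3-C8 breaks. C3-C4 forms. C8-C4 rises to a double bond. C4-N9 drops to a single bond, and the formal charges are gone. So the hydroxymethyl group walks from one carbon to its neighbour. That is the whole step as drawn.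

What is open? How high is the climb? Where on the path does the top lie? Where do the two bonds to C3 stand near each end of the stretch? I answer none of this from the drawing. I follow the path.

Two conventions come in here. On bonds, by bond order is meant the Wiberg bond order in the IAO basis. On energies, what follows is electronic energy at B3LYP-D3(BJ)/def2-SVP in the gas phase wherever nothing else is named, with each barrier counted from the minimum at the reactant end of the path.

I go to the reactant end and look at C3. How long are its two contacts in the triangle there, and what does the energy say? The calculation gives this much: 4% into the stretch of the path in which the bonds change, the electronic energy at B3LYP-D3(BJ)/def2-SVP in the gas phase stands at 7.8 kcal/mol above the minimum at the reactant end of the path; C3-C4 is 2.30 Å long (bond order 0.07), C3-C8 is 1.66 Å long (0.84).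

Next I ask for the top. Where is it? In the calculation, the transition state lies at 53% of the stretch of the path in which the bonds change. By its own measure, judged by how far the bond changes have come, the transition state is central. How do the two bonds to C3 compare at that place? The calculation finds that at the transition state, C3-C8 is further along than C3-C4. Is there any resting place on the way? The calculation says that the path has a single stage.

Now the height. For the path itself the calculation gives a barrier of 27.1 kcal/mol in electronic energy above the minimum at the reactant end of the path at B3LYP-D3(BJ)/def2-SVP in the gas phase. On the same geometries the second method gives a barrier of 32.0 kcal/mol in electronic energy above the minimum at the reactant end of the path at ωB97M-V/def2-TZVP//B3LYP-D3(BJ)/def2-SVP in the gas phase.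

I finish on the product side. I look again at C3 and at the same two distances in the triangle. What holds the methylene carbon there, and where does the energy stand? The calculation shows that 97% into the stretch of the path in which the bonds change, the electronic energy at B3LYP-D3(BJ)/def2-SVP in the gas phase stands at 5.2 kcal/mol above the minimum at the reactant end of the path; C3-C4 is 1.61 Å long (bond order 0.91), C3-C8 is 2.32 Å long (0.03).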